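Notes to self on the hydrogen shift in the furyl cyclohexadiene. The forecaster reasoned that this would be a hydrogen shift across a diene, with six electrons moving around a closed loop of atoms and no intermediate on the way.

What the drawing shows. The reactant is `c1coc([C:3]2=[CH:7][CH:2]=[CH:5]C[CH2:9]2)c1` and the product is `c1coc([C:3]2=[CH:9]C[CH2:5][CH:2]=[CH:7]2)c1`. The carbocycle is a six-membered ring, and the furyl group hangs on C3 on both sides of the arrow. C9 is the saturated carbon next to C3 and it carries H9. The diene runs from C3 through C7 and C2 to C5. In the step H9-C9 breaks and H9-C5 forms. C9-C3 rises to a double bond and C7-C2 rises to a double bond. C3-C7 drops to a single bond and C2-C5 drops to a single bond. The product is again a ring diene with the furyl group attached to it.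

Now the reasoning behind the guesses. The forecaster thought that the furyl group would stay conjugated with the ring diene on both sides, so it expected reactant and product to lie close in energy. From that it inferred that the transition state should sit about midway, with the hydrogen expected to be roughly equidistant from its two carbons. The forecaster judged that the bond to C9 would be a touch longer than the bond to C5. For the barrier, the forecaster argued that a ring diene should make such a shift demanding, since the two termini would have to approach while the ring puckers. It thought the furyl group on C3 might ease the climb somewhat, but it reasoned that the help would be limited since the substituent is not on a carbon that gives or takes the hydrogen.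

On to the computed saddle point, geometry before energy. In the optimised reactant minimum the bond that has to go starts with H9-C9 measuring 1.11 Å at the reactant end of the path. The new bond comes next, and the optimised structure has H9-C5 measuring 1.51 Å at the transition state. The forecast of 1.42 Å for H9-C5 was 0.09 Å too short, which counts as a hit. For the old bond to the saturated carbon, the same structure has H9-C9 measuring 1.52 Å. On this distance, the forecast of 1.44 Å for H9-C9 was 0.08 Å too short, which counts as a hit. The vibration that carries the system over the top is a single imaginary frequency of 1561i cm-1, and within it H9-C5 makes up 50% of the stretching of the two forming and breaking bonds in the imaginary mode.

How high is the climb? A note on conventions for later: energies are given in electronic energy at ωB97M-V/def2-TZVP//B3LYP-D3(BJ)/def2-SVP in the gas phase, unless something else is named, and a barrier is counted from the minimum at the reactant end of the path. The calculation finds a barrier in electronic energy above the minimum at the reactant end of the path at ωB97M-V/def2-TZVP//B3LYP-D3(BJ)/def2-SVP in the gas phase that comes to 44.5 kcal/mol. The blind forecast of 40.0 kcal/mol for the barrier in electronic energy above the minimum at the reactant end of the path at ωB97M-V/def2-TZVP//B3LYP-D3(BJ)/def2-SVP in the gas phase was 4.5 kcal/mol too low. Between the two ends there is a 0.1 kcal/mol reaction energy in electronic energy between the minima at the two ends of the path at ωB97M-V/def2-TZVP//B3LYP-D3(BJ)/def2-SVP in the gas phase.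

How far have the bonds come at the top? One more convention: by bond order is meant the Wiberg bond order in the IAO basis, by charge the IAO charge, at B3LYP-D3(BJ)/def2-SVP. The migrating hydrogen is bound with a bond order of 0.44 for H9-C5 at the transition state and a bond order of 0.43 for H9-C9. Around the carbon skeleton the analysis returns a bond order of 1.34 for C9-C3, a bond order of 1.35 for C3-C7 and a bond order of 1.37 for C2-C5, and the middle bond carries a bond order of 1.49 for C7-C2. In terms of progress, on average the two forming and breaking bonds stand at 50% of their change in bond order. Regarding the place of the saddle point on the path, the blind forecast that the transition state would be central holds: this is a central transition state.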